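How high is the barrier of the step `C1(C)(C)[C@@H](O)CC=C(CO1)[C@H]1CC[C@@]([C@H](C1)C(=C)C)([CH:4]=[CH2:8])C.C1CCCCC1[C:3]#[N+:5][O-:2]>>C1C(CCCC1)[C:3]1=[N:5][O:2][C@@H:4]([CH2:8]1)[C@@]1(C)CC[C@@H](C[C@@H]1C(=C)C)C1=CC[C@H](O)C(C)(C)OC1`, and how long are its two forming bonds at the saddle point?

The forecaster could see the structures, the bonds marked as changing, the level and the medium, and it could see no number of the calculation. The structures show the following. The substrate `CC1(OCC([C@@H]2C[C@H](C(C)=C)[C@](C)(CC2)[CH:4]=[CH2:8])=CC[C@@H]1O)C` carries its terminal alkene, made up of C4 and C8, on a ring carbon that also bears a methyl group. It also bears an isopropenyl group and a seven-membered ring holding an oxygen atom and a hydroxyl group, and these parts are drawn unchanged in the product. In the cyclohexyl nitrile oxide `C1(CCCCC1)[C:3]#[N+:5][O-:2]`, C3 carries the cyclohexyl ring and is bonded to N5, and N5 is bonded to O2. N5 bears the formal positive charge and O2 the formal negative one. Two bonds form, C8-C3 and C4-O2. In the product `C1([C:3]2=[N:5][O:2][C@H:4]([C@@]3(C)CC[C@@H](C[C@@H]3C(C)=C)C3=CC[C@@H](C(C)(C)OC3)O)[CH2:8]2)CCCCC1`, C8-C4 is drawn as a single bond and C3-N5 as a double bond.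

In kind, the step is a cycloaddition of a nitrile oxide to a terminal alkene.

The forecaster pictured both new bonds forming in one step at unequal rates. It reasoned that C3 should attack the open methylene carbon C8. It reasoned that O2 should approach C4 reluctantly beside the quaternary ring carbon. The forecaster expected a strongly exothermic step to keep both forming bonds long at the saddle point. It expected C4-O2 to be clearly the longer of the two. It reasoned that the longer reach of the oxygen end should add to that difference.

For the energy, the forecaster judged that the dipole would have to bend and the alkene would have to pyramidalise. It reasoned that the alkyl substituent should slightly raise the highest occupied orbital of the alkene. It expected contact between the large substrate and the cyclohexyl ring to lower the energy as well. It expected the groups around the quaternary carbon to push the other way. It concluded that the barrier should sit slightly below that of the simplest parent pair.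

The energies and coordinates are those of OrbMol v2 (a neural network potential). The potential approximates ωB97M-V/def2-TZVPD. A small network trained on like steps at the potential's target DFT level corrected geometries and energies alike. Values are gas-phase electronic energy, counted from the separated molecules.

Overall the step has an energy of reaction of -50.5 kcal/mol between the isolated, relaxed molecules of the two sides. The step faces a barrier that comes to 12.3 kcal/mol; the blind forecast of 11.0 kcal/mol for the barrier lay 1.3 kcal/mol too low. The path was followed from a single initial conformer.

GFN2-xTB gave the Wiberg bond orders and the charges. The saddle point has C8-C3 with a bond order of 0.27 in the transition structure and C4-O2 with a bond order of 0.17. The bonds present in the reactants stand at C8-C4 with a bond order of 1.69, C3-N5 with a bond order of 2.11 and N5-O2 with a bond order of 1.35. As for the two molecules, the substrate has given up electron density at the transition state and the cyclohexyl nitrile oxide has taken up electron density at the saddle point.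

Now the lengths. The new bonds measure C8-C3 at 1.50 Å at the product end and C4-O2 at 1.45 Å in the path's last minimum. The saddle point has C8-C3 measuring 2.15 Å at the saddle; the guess of 2.20 Å for C8-C3 ended up 0.05 Å too long. The carbon-oxygen bond of the same structure comes with C4-O2 of length 2.37 Å in the transition structure; the forecast of 2.40 Å for C4-O2 turned out 0.03 Å too long.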